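Here is the drawing: `Fc1cc(F)cc([C:1]#[CH:8])c1.C1CO[BH:4]O1>>Fc1cc(F)cc([C:1](=[CH2:8])[B:4]2OCCO2)c1`. I begin with what sits on the reacting atoms. C1 carries the ring with its two fluorine atoms. C8 is the open end of the alkyne and bears a hydrogen of its own. The second molecule holds a five-membered ring. Two of its ring atoms are oxygens, they flank B4, and B4 also bears H4. Partner A is `[CH:8]#[C:1]c1cc(F)cc(F)c1`, which bears C1 and C8, and partner B is `[BH:4]1OCCO1`, which bears B4 and H4.

Now the bookkeeping, straight from the two sides of the arrow. Boron goes to C1 and H4 goes to C8. So C1-B4 forms, C8-H4 forms and B4-H4 breaks. The triple link between C1 and C8 ends up as a double bond in the product. As drawn, from left to right, this step is a hydroboration of an alkyne by a free monomeric borane, boron and hydrogen adding to one side over four centres.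

That leaves me with open questions. How long are the three bonds at the saddle point? How far has each one come? Which partner gives electrons? How high is the climb, what does it cost to bend each partner, and where does the step end? I take them one at a time.

Geometry comes next. The saddle point shows C1-B4 at 1.78 Å and C8-H4 at 1.61 Å and B4-H4 at 1.28 Å at the transition state. I compare the bond that is breaking with its starting point, and the reactant end has a B4-H4 distance of 1.20 Å at the reactant end of the path. For the bonds being made, I look at the other end of the path, which has a C1-B4 distance of 1.56 Å at the product end of the path and a C8-H4 distance of 1.09 Å.

Distances alone leave the progress open, so I need a measure of it. The bond orders are of Wiberg's kind, in the IAO basis and the charges are IAO charges, at B3LYP-D3(BJ)/def2-SVP. Of the two new bonds, which has come further? The bond order of C1-B4 at the transition state, 0.49, is larger than that of C8-H4, 0.21. At the transition state, C8-H4 is less advanced than C1-B4. Bond by bond, C1-B4 stands at 50% of its change in bond order at the transition state, C8-H4 stands at 22% of its change in bond order and B4-H4 stands at 37% of its change in bond order. The three forming and breaking bonds have made 36% of their change in bond order on average. I place the point on the path: this is an early transition state. The path has a single stage.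

Now the electrons. Which way do they go? Partner A has given up 0.13 e of charge at the transition state, and partner B has taken up 0.13 e of charge at the transition state. On the alkyne end I find C8 with a charge of -0.19 e at the reactant end of the path, and then C8 with a charge of -0.08 e at the transition state. I check the frontier orbitals as well: the gap from the HOMO of partner A to the LUMO of partner B at B3LYP-D3(BJ)/def2-SVP, 7.8 eV, is larger than the gap from the HOMO of partner B to the LUMO of partner A at B3LYP-D3(BJ)/def2-SVP, 6.2 eV.

Only now do I turn to the height. The setting, unless another is named: electronic energy, ωB97M-V/def2-TZVP//B3LYP-D3(BJ)/def2-SVP, the gas phase, with a barrier measured from the complex of the two partners. The climb comes out as a barrier of 39.1 kcal/mol above the complex of the two partners, in electronic energy at ωB97M-V/def2-TZVP//B3LYP-D3(BJ)/def2-SVP in the gas phase.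

What does the bending cost each partner? The electronic distortion energy of partner B at B3LYP-D3(BJ)/def2-SVP in the gas phase, 26.2 kcal/mol, is larger than that of partner A, 7.4 kcal/mol. I note that against the attraction of the two, with an electronic interaction energy of -2.9 kcal/mol between the two distorted partners at the transition state at B3LYP-D3(BJ)/def2-SVP in the gas phase in the calculation.

Last question: where does the step end? The path closes with a -44.0 kcal/mol reaction energy between the minima at the two ends of the path, in electronic energy at ωB97M-V/def2-TZVP//B3LYP-D3(BJ)/def2-SVP in the gas phase.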